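Before any number is taken on trust, the drawing has to be read. The first side holds two molecules. One is `C[O:2][CH3:7]`, or, labels left off, `COC`: an oxygen, O2, sits between two methyl groups, and the carbon of one of them carries the label C7. The other is `N[O:9][C:4]#[N:8]`, or `[N:8]#[C:4][O:9]N`: a cyano group, C4 triply bonded to N8, hangs on the oxygen O9, and O9 bears an amino group on its other side.

One atom, one label, from the first structure to the last: that is our bookkeeping. Among like atoms of a molecule the calculations do not say which one carries a label on. From the first structure to the last, by the labels: O2-C4 and C7-N8 are there at the end and were not at the start; C7-O2 was there at the start and is not at the end; C7-O9 forms and breaks again on the way; O9-C4 breaks and forms again on the way.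

That is the balance, and a balance says nothing about the steps. Which of these changes belongs to which step? What molecules stand between the two ends? How high is each barrier, and how far has each bond come at its saddle point?

Take the first step by itself. In step 1 C7-O9 and O2-C4 form and C7-O2 and O9-C4 break. Set the two sides next to each other. In the reactants C7 is bonded to O2 and C4 to O9. In the products, `C[O:2][C:4]#[N:8]` and `N[O:9][CH3:7]`, C4 is bonded to O2 and C7 to O9. Read as a drawing, this is a swap of partners among four atoms. With the labels left off, the products are `COC#N`, a cyano group on a methoxy oxygen, and `CON`, a methyl group and an amino group on one oxygen. Each oxygen keeps what else it had: O2 its unlabelled methyl group, O9 its amino group. The triple bond of C4 to N8 is drawn alike on both sides.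

What does such a swap cost, and by whose reckoning? The energies are electronic energies, without zero-point or thermal corrections; the level is B3LYP-D3/TZVP, the medium the gas phase; a barrier counts from the side before its step, each molecule optimised on its own. From the RGD1 data set come the energies, at B3LYP-D3/TZVP; from us the bond orders and charges, at B3LYP-D3(BJ)/def2-SVP on its geometries; the set tied each saddle point to its reaction by a trained classifier and reports no path followed from any of them at a DFT level. On that footing the calculation finds a barrier of 74.9 kcal/mol for step 1. The step comes with a reaction energy of -1.5 kcal/mol for step 1, and the way back meets a reverse barrier of 76.4 kcal/mol for step 1.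

What does the saddle point look like? The reacting atoms form a ring of four atoms there. Where the atoms stand is a matter of distances: the optimised structure has 2.16 Å for C7-O9 and 1.42 Å for O2-C4 and 2.12 Å for C7-O2 and 1.52 Å for O9-C4 at the saddle point of step 1. How much bond is there at those distances? One definition is needed beforehand: by bond order is meant the Wiberg bond order in the IAO basis, by charge the IAO charge, at B3LYP-D3(BJ)/def2-SVP on the data set's geometries. On the methyl side the analysis shows a bond order of 0.34 for C7-O9 at the saddle point of step 1 and a bond order of 0.33 for C7-O2. On the cyano side it shows a bond order of 0.84 for O2-C4 and a bond order of 0.70 for O9-C4.

Now the second step, whose reactants are the two molecules just drawn, `[CH3:7][O:9]N` and `C[O:2][C:4]#[N:8]`. What changes between them? In step 2 C7-N8 and O9-C4 form and C7-O9 breaks. C7 keeps its label into this step: in `N[O:9][CH3:7]` it is bonded to O9, in the product to N8. The product is one molecule, `C[O:2]/[C:4](=[N:8]/[CH3:7])[O:9]N`, or `[CH3:7]/[N:8]=[C:4](/[O:2]C)[O:9]N`. What can be read off it? C4 now has three neighbours: the methoxy oxygen, O9 with its amino group, and N8. N8 bears the methyl carbon C7. The bond of C4 to N8, triple in the reactant, is drawn double in the product. Two molecules have become one, and it is an open chain of atoms.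

How high is this barrier? Computed for it is a barrier of 59.3 kcal/mol for step 2. What lies on the other side of it? The step has a reaction energy of -27.7 kcal/mol for step 2, and its way back faces a reverse barrier of 87.0 kcal/mol for step 2.

And the picture at this saddle point? Here too the reacting atoms form a ring of four atoms: C7, N8, C4 and O9. The distances in it are 2.36 Å for C7-N8 and 1.53 Å for O9-C4 and 1.97 Å for C7-O9 at the saddle point of step 2. How much bond goes with each? The two forming bonds show a bond order of 0.38 for C7-N8 and a bond order of 0.70 for O9-C4. The breaking bond shows a bond order of 0.41 for C7-O9, and the cyano bond shows a bond order of 2.11 for C4-N8.

The last side is reached. What may be said of the two steps laid end to end, and what may not?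

The data set computed each step by itself, as a separate entry. Laying them end to end is our doing: one entry's product side is the next entry's reactant side, and its energies in the two entries agree within 0.05 kcal/mol. Nothing in the numbers says that a molecule would take this road.

One group of numbers concerns the barriers and the saddle points. Step 1 has the largest barrier, 74.9 kcal/mol, which is also the largest rise to any later saddle point: judged by electronic energy, it is the slowest step of this chain. As for the second step: the saddle point of step 2 lies 57.8 kcal/mol above the starting molecules: the products of step 1 lie 1.5 kcal/mol below the starting molecules, and step 2's barrier of 59.3 kcal/mol comes on top of that.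

The other group concerns where the profile stops and where it peaks. On where it stops: this chain ends 29.2 kcal/mol below the starting molecules. On its top: the saddle point of step 1, 74.9 kcal/mol above the starting molecules, is the highest point of this chain.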